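`[CH2:1]=[N+:2]=[N-:7].c1cncc([C:5]#[CH:4])c1`

Read the drawing before anything else. Diazomethane, `[CH2:1]=[N+:2]=[N-:7]`, has a methylene end C1 and a terminal nitrogen N7, with N2 between them. Each alkyne partner has a hydrogen on C4 and a group on C5. The reaction with the 3-pyridyl group, as drawn, is `[CH2:1]=[N+:2]=[N-:7].c1cncc([C:5]#[CH:4])c1>>c1cncc([C:5]2=[CH:4][N:7]=[N:2][CH2:1]2)c1`. Two bonds form in it, C1-C5 and N7-C4. C1-N2 drops to a single bond, and C4-C5 drops from a triple to a double bond. The product, `C1=C(c2cccnc2)CN=N1`, has a five-membered ring.

One thing changes between the two reactions: the group on C5. C5 gains a bond, so the change sits right on a reacting atom. In one member the group is 3-pyridyl, from the alkyne `[CH:4]#[C:5]c1cccnc1`, with the ring joined straight to the triple bond. In the other it is methoxymethyl, from `[CH:4]#[C:5]COC`, with a methylene between C5 and the oxygen. That member gives `COCC1=CN=NC1`.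

The forecaster reasoned that diazomethane would use its high-lying filled orbital on the empty orbital of the alkyne. It reasoned that any group lowering that empty orbital would speed the reaction. The forecaster expected the 3-pyridyl ring to do this through direct conjugation with the triple bond and through the pull of its ring nitrogen. The forecaster thought the methoxymethyl group would offer no such conjugation and would pull only weakly through its oxygen. That alkyne should behave much like an unactivated one. The forecaster expected the 3-pyridyl member to have the lower barrier and it guessed a definite gap between the two.

Energies are given in electronic energy at ωB97M-V/def2-TZVP//B3LYP-D3(BJ)/def2-SVP in the gas phase and a barrier is counted from the separated molecules, unless something else is named. The blind forecast that the 3-pyridyl member would have the lower barrier does not hold: the barrier in electronic energy above the separated molecules at ωB97M-V/def2-TZVP//B3LYP-D3(BJ)/def2-SVP in the gas phase for the 3-pyridyl member, 17.5 kcal/mol, is higher than that for the methoxymethyl member, 16.0 kcal/mol. As for the size of the gap, the blind forecast of 3.0 kcal/mol for the gap by which the 3-pyridyl member would lie below the other, both barriers taken in electronic energy above the separated molecules at ωB97M-V/def2-TZVP//B3LYP-D3(BJ)/def2-SVP in the gas phase, came out 4.5 kcal/mol too large. In the calculation, the barrier in electronic energy above the separated molecules at ωB97M-V/def2-TZVP//B3LYP-D3(BJ)/def2-SVP in the gas phase of the 3-pyridyl member lies 1.5 kcal/mol above that of the methoxymethyl member.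

Now to the transition state of each member, where the reacting atoms form a ring of five atoms. The charges are IAO charges and the bond orders are of Wiberg's kind, in the IAO basis, at B3LYP-D3(BJ)/def2-SVP. The transition state is early in both members. The group stands on C5. The bond to ask about is C1-C5, which reaches that carbon, and then N7-C4 at the other alkyne carbon. The same question goes to the charges on C1, N7 and C5. The two members are about the same in the share of its change in bond order that C1-C5 has made, the share of its change in bond order that N7-C4 has made, the charge on C1, the charge on N7 and the charge on C5, all at the transition state. One reacting atom remains, the alkyne carbon that carries the hydrogen. There, the charge on C4 at the transition state of the 3-pyridyl member, -0.23 e, is more positive than that at the transition state of the methoxymethyl member, -0.26 e.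

Both reactions end at the five-membered ring with the group on C5. The 3-pyridyl member shows a reaction energy for the 3-pyridyl member of -56.3 kcal/mol in electronic energy between the separate, relaxed molecules of the two sides at ωB97M-V/def2-TZVP//B3LYP-D3(BJ)/def2-SVP in the gas phase. The methoxymethyl member shows a reaction energy for the methoxymethyl member of -57.3 kcal/mol in electronic energy between the separate, relaxed molecules of the two sides at ωB97M-V/def2-TZVP//B3LYP-D3(BJ)/def2-SVP in the gas phase. The method behind the geometries gives its own pair of barriers: the barrier in electronic energy above the separated molecules at B3LYP-D3(BJ)/def2-SVP in the gas phase for the 3-pyridyl member, 14.5 kcal/mol, is higher than that for the methoxymethyl member, 12.7 kcal/mol.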